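The trifluoroacetyl member: `O=C(C(F)(F)F)[C@H:6]1[CH:2]=[CH:4][CH2:3][S:9]1(=O)=O>>O=C(C(F)(F)F)/[CH:6]=[CH:2]/[CH:4]=[CH2:3].O=[S:9]=O`

The tert-butyl member: `CC(C)(C)[C@@H:6]1[CH:2]=[CH:4][CH2:3][S:9]1(=O)=O>>CC(C)(C)/[CH:6]=[CH:2]/[CH:4]=[CH2:3].O=[S:9]=O`

The pair shown is made of two reactions of a single class: from left to right as drawn, a cheletropic loss of sulfur dioxide from a 3-sulfolene to a diene each time.

Same in both reactions: the left-hand side is a single molecule built on a five-membered ring of four carbons and one sulfur. Walking round that ring from S9, I meet C6, C2, C4 and C3, then S9 again; the ring double bond is C2-C4, and S9 carries two oxygens. The right-hand side is two separate molecules each time. One is sulfur dioxide, made of S9 and its two oxygens. The other is an open-chain diene whose backbone runs C6, C2, C4, C3.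

Gone on the right: C6-S9 and C3-S9 both break, which leaves S9 with no bond to carbon and opens the ring. New on the right: C6-C2 rises to a double bond and C4-C3 rises to a double bond, while C2-C4 drops to a single bond.

The one changed group sits on C6, directly on an atom whose bonds change. In the trifluoroacetyl member it is a trifluoroacetyl group, attached through its carbonyl carbon; in the tert-butyl member it is a tert-butyl group, attached through its central carbon. On the left, C6 is the ring carbon bonded to S9. On the right, C6 is one end of the diene, and C3 is the methylene end.

The same structures, those optimised at B3LYP-D3(BJ)/def2-SVP, are used at both levels; neither the kind of energy nor the medium changes: each number is an electronic reaction energy in the gas phase; lower means more negative or less positive, and a lower member is named only where the two differ by more than 1.0 kcal/mol; one definition serves both members: right-hand side less left-hand side, taken between the separate, relaxed molecules of the two sides.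

The reaction energies at B3LYP-D3(BJ)/def2-SVP are -0.9 kcal/mol (the trifluoroacetyl member) and 8.7 kcal/mol (the tert-butyl member): the trifluoroacetyl member is lower in reaction energy by 9.6 kcal/mol.

At B3LYP-D3(BJ)/def2-TZVP the reaction energy of the trifluoroacetyl member is 2.2 kcal/mol and that of the tert-butyl member 10.8 kcal/mol, so that the trifluoroacetyl member lies 8.6 kcal/mol lower.

On paper, the tert-butyl member's reaction forwards and the trifluoroacetyl member's backwards add up to an exchange, whose energy is the tert-butyl member's reaction energy less the trifluoroacetyl member's.

From B3LYP-D3(BJ)/def2-SVP to B3LYP-D3(BJ)/def2-TZVP, +3.1 kcal/mol is the shift of the trifluoroacetyl member's reaction energy and +2.1 kcal/mol that of the tert-butyl member's; the difference reads +9.6 kcal/mol at B3LYP-D3(BJ)/def2-SVP and +8.6 kcal/mol at B3LYP-D3(BJ)/def2-TZVP and so changes by 1.0 kcal/mol.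

Within the class (397 counted pairs from 293 reactions), this change of level shifts a reaction energy by 4.3 kcal/mol and the difference within a pair by 0.5 kcal/mol, median sizes; in eight pairs out of ten the difference changes by at most 1.1 kcal/mol; a lower member can be named at B3LYP-D3(BJ)/def2-SVP in 300 pairs: at B3LYP-D3(BJ)/def2-TZVP the same member is lower in 274, the other in none, and the call is too close in 26; this pair was itself counted.

For a pair of the class that was not counted, estimate the difference at B3LYP-D3(BJ)/def2-TZVP by the one at B3LYP-D3(BJ)/def2-SVP; eight times out of ten the two lie within 1.1 kcal/mol; the ranking is kept in 274 of 300 ranked pairs; the 0.5 kcal/mol of a difference compares with 4.3 kcal/mol for a reaction energy on its own: at least double; agreement between the two settings is counted; the accuracy of either level is a separate matter.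

Held against that rule, this pair's difference changes by 1.0 kcal/mol, within the rule's 1.1 kcal/mol; and the trifluoroacetyl member keeps the lower reaction energy from B3LYP-D3(BJ)/def2-SVP to B3LYP-D3(BJ)/def2-TZVP.

How often such an estimate holds was counted on some computed cases of the class; for further cases it may hold less often.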